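`F[C:3]F.C[C:6]1=[CH:2]CCCC1=O`

The bonds that form are C3-C6 and C3-C2, and C6-C2 drops to a single bond, in the reaction `F[C:3]F.C[C:6]1=[CH:2]CCCC1=O>>C[C@@:6]12C(=O)CCC[C@@H:2]1[C:3]2(F)F`. As drawn, from left to right, this step is an addition of a singlet carbene to an alkene (cyclopropanation). On the left stands difluorocarbene, whose carbon C3 carries two fluorine atoms and no other substituent. Its partner is a cyclohexenone with a methyl group: a six-membered carbocycle with one ketone group and one ring alkene. The alkene carbon C6 carries the methyl group and is bonded to the ketone carbon, while the alkene carbon C2 carries one hydrogen and is bonded to a ring methylene carbon. On the right stands a single molecule, a bicyclic ketone in which a three-membered ring shares an edge with a six-membered ring. The new ring consists of C3, C6 and C2, and the shared edge is C6-C2. C3 has four bonds, to its two fluorine atoms, to C6 and to C2. C6 is bonded to four carbon atoms: C3, C2, the methyl carbon and the ketone carbon. C2 is bonded to C3, C6, the ring methylene carbon and its hydrogen. Both C6 and C2 are drawn as stereocentres, each with a defined configuration. Both levels are run on one set of geometries, from B3LYP-D3(BJ)/def2-SVP; reaction energies are differences between the separate, relaxed molecules of the two sides; all energies are electronic energies in the gas phase. This step's reaction energy reads -46.4 kcal/mol at B3LYP/def2-SVP and -50.6 kcal/mol at B3LYP-D3(BJ)/def2-SVP; that is a shift of -4.2 kcal/mol. For this class (153 counted steps), the median shift is -4.2 kcal/mol and eight of ten fall between -7.0 kcal/mol and -3.4 kcal/mol; this step is among those counted and lies inside that span. On a further step of the class, the reaction energy at B3LYP-D3(BJ)/def2-SVP is estimated as the one at B3LYP/def2-SVP less 4.2 kcal/mol; 2.8 kcal/mol is the margin (how far that span reaches from its median); that margin is on the change of level alone; 2.8 kcal/mol of margin on a median of 4.2 kcal/mol is more than half: what carries to a further step is the direction of the shift more than its size. On this step -46.4 kcal/mol less 4.2 kcal/mol gives -50.6 kcal/mol, which is the value computed at B3LYP-D3(BJ)/def2-SVP to the tenth; taken over unchanged, the value at B3LYP/def2-SVP would lie 4.2 kcal/mol from the one at B3LYP-D3(BJ)/def2-SVP.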